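A: The forecaster saw the two drawn structures, `[H]/[O+:1]=[C-:3]\[CH2:7][C:4](=O)OO` and `C=C(O)C(=O)OO`, the list of bonds that change, the method and the medium. It saw no energy, no length and no bond order.

B: What do the drawings alone tell us?

A: C3 carries the hydroxyl oxygen O1 and is joined to the methylene carbon C7. C7 is joined to C4, the carbonyl carbon of the peroxyacid group. In the product C4 is attached to C3. So C4-C3 forms and C4-C7 breaks, and the reacting atoms C3, C4 and C7 make a ring of three atoms at the transition state.

B: How did the forecaster get from there to a barrier?

A: The forecaster pictured the reactant as a hydroxyl-bearing carbene centre at C3, with the oxygen lone pair feeding the empty orbital. It reasoned that this stabilisation should make the shift harder and push the barrier up. Against that, the forecaster thought the carbonyl π system of the migrating carbon could help the bridged arrangement, and it expected the step to release much energy. The forecaster concluded that the two sides would balance at a middling value.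

B: And the geometry?

A: The forecaster expected both partial bonds to be stretched beyond normal single bonds. It reasoned that the energy release should pull the crossing toward the reactant, but that the stabilised carbene would delay it. The forecaster judged the transition state to be central, and it expected the forming bond to be the longer of the two.

B: Then the optimised structures. Where does C4 stand at either end?

A: The path starts with C4-C7 at 1.50 Å at the reactant end of the path and finishes with C4-C3 at 1.49 Å at the product end of the path.

B: And at the saddle point, the new bond?

A: The optimised saddle point has C4-C3 at 1.75 Å at the transition state. On this distance, the forecast of 1.95 Å for C4-C3 is 0.20 Å longer than the calculated value.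

B: The old bond?

A: There the structure shows C4-C7 at 1.68 Å. The forecast of 1.75 Å for C4-C7 is 0.07 Å longer than the calculated value and counts as a hit.

B: How far along are the two in bond order?

A: A convention is needed here: bond orders are Wiberg bond orders in the IAO basis and charges are IAO charges, at B3LYP-D3(BJ)/def2-SVP. In these terms C4-C3 stands at 53% of its change in bond order at the transition state, and C4-C7 stands at 36% of its change in bond order. On average the two forming and breaking bonds stand at 45% of their change in bond order.

B: What does that make of the position of the saddle point?

A: The blind forecast that the transition state would be central holds: the saddle point is central.

B: That leaves the height. How are the energies counted?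

A: One more convention: unless something else is named, an energy here is an electronic energy at ωB97M-V/def2-TZVP on geometries from B3LYP-D3(BJ)/def2-SVP in the gas phase, and a barrier is counted from the minimum at the reactant end of the path. The end point of the path lies at a reaction energy in electronic energy between the minima at the two ends of the path at ωB97M-V/def2-TZVP//B3LYP-D3(BJ)/def2-SVP in the gas phase that comes to -43.4 kcal/mol.

B: And the climb?

A: The calculation finds a barrier in electronic energy above the minimum at the reactant end of the path at ωB97M-V/def2-TZVP//B3LYP-D3(BJ)/def2-SVP in the gas phase that comes to 27.4 kcal/mol. For the height, the blind forecast of 22.0 kcal/mol for the barrier in electronic energy above the minimum at the reactant end of the path at ωB97M-V/def2-TZVP//B3LYP-D3(BJ)/def2-SVP in the gas phase lies 5.4 kcal/mol under the calculated value.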